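Student: What actually changes in this step, `CN(C)C(=O)c1ccc(-[n:3]2[n:8][n:9][c:5](C)[n:4]2)cc1>>CN(C)C(=O)c1ccc([N-:3][N+:4]#[C:5]C)cc1.[N:9]#[N:8]`, and how much does its barrier depend on the calculation behind it?

Tutor: Two bonds have to break, C5-N9 and N3-N8, and two bonds that stay in place end as triple bonds, C5-N4 and N8-N9. The step drawn here, read from left to right, is a loss of dinitrogen from a 2,5-disubstituted tetrazole to a nitrile imine. Take the reactant, `C[c:5]1[n:9][n:8][n:3](-c2ccc(C(=O)N(C)C)cc2)[n:4]1`, and walk round its five-membered ring: N3, N8, N9, C5, N4, and back to N3. Four of the five ring atoms are nitrogen, and the one carbon is C5. N3 carries a benzene ring, and at the position opposite that link the benzene ring holds a dimethylamide group: a carbonyl carbon joined to a nitrogen that bears two methyl groups. C5 carries a methyl group of its own. N4 bears no substituent and stands between N3 and C5. N8 and N9 bear no substituent either; they are the neighbouring pair on the other side of the ring, with N8 bonded to N3 and N9 bonded to C5. The benzene ring and the dimethylamide group stay as drawn, and N3 and N4 stay bonded to each other. With both ring bonds cut, the pair N8 and N9 leaves as dinitrogen, `N#N`. What remains is `C[C:5]#[N+:4][N-:3]c1ccc(C(=O)N(C)C)cc1`, an open chain with a negative charge on N3, which keeps the benzene ring, a positive charge on N4, and a triple bond from N4 to C5, which keeps its methyl group.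

The geometries come from B3LYP-D3(BJ)/def2-SVP; the barriers, electronic energies in the gas phase, count from the reactant at its lowest located minimum. 44.7 kcal/mol at M06-2X/def2-TZVP, 46.1 kcal/mol at ωB97M-V/def2-TZVP: this step's barrier moves by +1.4 kcal/mol between the two. Of its class 125 steps are computed alike: for them that move has a median of +1.2 kcal/mol, and eight of ten lie between +0.7 kcal/mol and +1.9 kcal/mol: this step lies inside that span. The barrier at M06-2X/def2-TZVP with the class's median added came within 0.7 kcal/mol of the barrier at ωB97M-V/def2-TZVP in eight of ten or more of these steps: allow for as much on a next step of the class. Held against this step: the sum, 45.9 kcal/mol, lies 0.2 kcal/mol from the barrier at ωB97M-V/def2-TZVP, 46.1 kcal/mol: inside the allowance.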